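The reaction `CC(C)C1([S@H+:5][Si-:1](C)C)CC1>>CC(C)C1([S:5][SiH:1](C)C)CC1` calls for one bond to be made, Si1-H5, and one to be broken, S5-H5. The step drawn here, read from left to right, is a shift of a hydrogen from sulfur to silicon in the Lewis adduct of a silylene with a single thiol molecule, the second half of the insertion into the S-H bond, computed in the gas phase. The left side is one molecule with two formal charges of opposite sign on neighbouring atoms: plus on S5, minus on Si1. S5 has three bonds, to H5, to Si1 and to a carbon of a cyclopropane ring, and the labelled drawing marks it as a stereocentre. That ring carbon also bears an isopropyl group. Beside its two methyl groups, Si1 carries a lone pair that goes with the negative charge, and it has no hydrogen on this side. The right side is again one molecule, made of the same atoms, and it carries no formal charge. The labelled drawing of this side has no stereo mark. The former H5 stands on Si1, a dimethylsilyl silicon with four bonds. S5 is a neutral sulfide sulfur with two bonds. A single level serves throughout, B3LYP-D3(BJ)/def2-SVP in the gas phase, for geometries and harmonic frequencies too; the class is one in which one molecule becomes another; each reaction energy is the difference between the reactant and the product, each at its lowest located minimum: what the product side has, less what the reactant side has. The correction of this step is +1.1 kcal/mol: its reaction energy is -52.3 kcal/mol in electronic energy and -51.2 kcal/mol with zero-point energy. Every vibration keeps some energy even at absolute zero, its zero-point energy, and the correction is the change of that energy; the number of molecules stays the same, so no free motion is traded for vibration: the correction comes from vibrations that have grown stiffer or softer. Over all 17,607 computed steps in which one molecule becomes another, whatever their class, none larger than 26 non-hydrogen atoms, 0.0 kcal/mol is the median correction, and from -0.9 kcal/mol to +1.9 kcal/mol lie four in five; so the rule by the count of molecules reads, for a step of no known class: its electronic reaction energy unchanged, with 1.9 kcal/mol as the margin. In this one class 141 steps are counted: median correction +0.8 kcal/mol, four fifths of them between +0.7 kcal/mol and +1.0 kcal/mol; this step's own correction lies over that range. With the class known, add 0.8 kcal/mol to a further step's electronic reaction energy to get the one with zero-point energy, with a margin of 0.2 kcal/mol (how far that range reaches from its median: at least four in five of the counted steps stay within that margin); both margins are on the correction between the two kinds of energy, neither on the level's own error. Here the rule by the count of molecules leaves -52.3 kcal/mol as it stands, and the calculation gives -51.2 kcal/mol: a gap of 1.1 kcal/mol, inside that rule's margin of 1.9 kcal/mol. With the class's median instead, -52.3 kcal/mol plus 0.8 kcal/mol makes -51.5 kcal/mol, 0.3 kcal/mol away from the computed -51.2 kcal/mol, outside the class's margin of 0.2 kcal/mol; here the class's rule comes nearer.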